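`C=C/[CH:5]=[N+:7](\C)[CH2-:6].COC[C:8]#[CH:4]>>C=C[C@@H:5]1[N:7](C)[CH2:6][C:8](COC)=[CH:4]1`

`C=C/[CH:5]=[N+:7](\C)[CH2-:6].C1CC1[C:8]#[CH:4]>>C=C[C@@H:5]1[N:7](C)[CH2:6][C:8](C2CC2)=[CH:4]1`

The two reactions shown share their class: either one, taken from left to right as drawn, is a 1,3-dipolar cycloaddition of an azomethine ylide to an alkyne.

The methoxymethyl member carries a methoxymethyl group on C8, and the cyclopropyl member carries a cyclopropyl group on that atom; this is the single change between the two reactions. On the left-hand side of each stand two separate molecules. One is the same azomethine ylide in both members: C5 bears a vinyl group and is double-bonded to N7, N7 bears a methyl group and a formal positive charge, and C6 is a methylene end with a formal negative charge. The other is a terminal alkyne, with a triple bond between C4 and C8 and a hydrogen on C4. On the right-hand side of each stands one molecule, holding a five-membered ring of N7, C5, C4, C8 and C6. This ring has two bonds that the left-hand side lacks: C5-C4 and C6-C8. C5-N7 drops to a single bond, C4-C8 is a double bond on the right-hand side, and the formal charges on N7 and C6 are gone. No bond breaks as drawn. The changed group sits directly on C8 on both sides: on the left-hand side on an end of the triple bond, on the right-hand side on a ring atom of the double bond, and C8 is one of the atoms that takes a new bond.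

The reaction energies compared come from the single level B3LYP-D3(BJ)/def2-SVP, for the gas phase; the four numbers rest on the structures optimised at B3LYP-D3(BJ)/def2-SVP, on which the harmonic frequencies are computed at the same level; lower means further towards the negative; at 1.0 kcal/mol or less apart, two reaction energies are too close to call; for both members the reaction energy is taken between the separate, relaxed molecules of the two sides, right-hand side less left-hand side; the conditions behind a free energy are an ideal gas at 1 atm for each molecule, and 298.15 K; both reactions join two molecules into one; the entropy lost with the free motion of two molecules enters only the free energy, with a plus sign. The reaction energies in electronic energy are -78.8 kcal/mol (the methoxymethyl member) and -76.8 kcal/mol (the cyclopropyl member); the difference comes to 2.0 kcal/mol, and the lower value belongs to the methoxymethyl member. The methoxymethyl member's reaction energy in free energy amounts to -61.2 kcal/mol, the cyclopropyl member's to -59.1 kcal/mol: the methoxymethyl member is lower in reaction energy by 2.1 kcal/mol. The difference, the cyclopropyl member's reaction energy less the methoxymethyl member's, is itself a reaction energy: that of a formal exchange, the cyclopropyl member's reaction run forwards and the methoxymethyl member's run backwards. As the kind of energy changes, the methoxymethyl member's reaction energy shifts by +17.6 kcal/mol, the cyclopropyl member's by +17.7 kcal/mol: the difference goes from +2.0 kcal/mol to +2.1 kcal/mol, a change of 0.1 kcal/mol. The count for this class covers 545 pairs built from 374 reactions: the median shift of a reaction energy is 17.7 kcal/mol in size, the median change of a difference 0.7 kcal/mol; eight in ten differences change by 1.6 kcal/mol or less; 468 pairs can be ranked in electronic energy, and in free energy the ranking is unchanged in 429, reversed in none and lost, as too close, in 39; this pair is part of that count. Given a further pair from this class, the difference in free energy can be put equal to the one in electronic energy, a rule that is off by 1.6 kcal/mol or less eight times out of ten; of the 468 ranked pairs the ranking survives in 429; single reaction energies are shifted at least twice as much, 17.7 kcal/mol against 0.7 kcal/mol in the median; the 1.6 kcal/mol reflects how the differences scatter, not how accurate the harmonic treatment is. This pair's own difference changes by 0.1 kcal/mol between the two settings, within the rule's 1.6 kcal/mol; in electronic energy as in free energy, the lower reaction energy belongs to the methoxymethyl member.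

How often such an estimate holds was counted on some computed cases of the class; for further cases it may hold less often.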